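In `[H]/N=[CH:5]/[O:7]/[CH:8]=[CH:2]/O>>[H]/N=[CH:5]/[CH:2](O)[CH:8]=[O:7]`, C5 bears a hydrogen and a double bond to a nitrogen that carries one hydrogen, and C2 bears a hydrogen and a hydroxyl group. The steps classed with this one are steps that start from one molecule, taken from a public data set and computed anew; they share one pattern of bonds with it: a carbon-carbon bond forms, a carbon-oxygen bond breaks, a carbon-oxygen single bond becomes a double bond and a carbon-carbon double bond becomes a single bond. Of a structure only the changing bonds, and which of them have an atom in common, decide on membership; 10 non-hydrogen atoms is the largest member's size. The reactant is an open chain of six non-hydrogen atoms, running from that nitrogen through C5, O7, C8 and C2 to the hydroxyl oxygen. O7 is an ether oxygen between C5 and C8. The C8-C2 double bond carries an oxygen at each end, O7 on C8 and the hydroxyl oxygen on C2, and C8 bears one hydrogen. In the step, the C5-O7 bond breaks, the new C5-C2 bond forms, the C8-O7 bond rises to a double bond and the C8-C2 bond drops to a single bond. At the saddle point, the reacting atoms C5, O7, C8 and C2 form a ring of four atoms. In the product, C2 is a saturated carbon bearing the hydroxyl group, one hydrogen, C5 and C8; C8 is an aldehyde carbon whose carbonyl oxygen is O7; and C5 now bears C2 in place of O7. Barriers from the minimum at the reactant end of the path, in electronic energy, in the gas phase, on geometries optimised at B3LYP-D3(BJ)/def2-SVP. This step's barrier is 62.8 kcal/mol at M06-2X/def2-TZVP and 59.9 kcal/mol at ωB97M-V/def2-TZVP: it moves by -2.9 kcal/mol. Over 82 steps of the class, computed alike, that change has a median of -3.0 kcal/mol; its middle eight tenths run from -3.8 kcal/mol to -1.1 kcal/mol: this step lies inside that span. The barrier at M06-2X/def2-TZVP with the class's median added came within 1.9 kcal/mol of the barrier at ωB97M-V/def2-TZVP in eight of ten or more of these steps: allow for as much on a next step of the class. If nothing is added, this step's barrier at M06-2X/def2-TZVP is 2.9 kcal/mol off the one at ωB97M-V/def2-TZVP; adding the median gives 59.8 kcal/mol and leaves 0.1 kcal/mol: within the allowance. This step belongs to the 82 steps counted.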